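`C/[CH:3]=[C:9](N)\[C:2](O)=[CH:1]/N`

One bond has to be made: C1-C3 forms, and no bond of the chain is given up altogether. The open chain is `C/[CH:3]=[C:9](N)\[C:2](O)=[CH:1]/N`. C1 is the end carbon that carries an amino group, C3 is the end carbon that carries the methyl group, and between them stand C2 with its hydroxyl group and C9 with the second amino group. The chain runs C1, C2, C9, C3, so joining its two ends gives a ring of four atoms, `C[C@@H:3]1[C@@H:1](N)[C:2](O)=[C:9]1N`.

The three bonds inside the chain are redrawn as well. C2-C1 drops to a single bond. C2-C9 rises to a double bond. C9-C3 drops to a single bond. The double bond of the product therefore lies between the two carbons that bear the hydroxyl group and the amino group, and the two ring carbons joined by the new bond become stereocentres.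

What is open? How high does the energy stand at the top of the path, and where along the bond changes does that top lie? How long is C1-C3 there, and how much of a bond is it? Do the four changes come in a single sweep or in separate parts? And what does the ring look like close to the product end?

Two conventions are needed to follow the path. For the bond counts, bond orders are Wiberg bond orders in the IAO basis and charges are IAO charges. For the energies, what follows is electronic energy at B3LYP-D3(BJ)/def2-SVP in the gas phase wherever nothing else is named, with each barrier counted from the minimum at the reactant end of the path.

The place of the top comes next. The thing to look at in the molecule is the gap between the two chain ends, C1 and C3. The calculation gives that at 53% of the stretch of the path in which the bonds change the electronic energy at B3LYP-D3(BJ)/def2-SVP in the gas phase is 45.6 kcal/mol above the minimum at the reactant end of the path, with C1-C3 at 2.31 Å (bond order 0.47).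

Is this point the saddle itself? According to the calculation, the transition state comes at 53% of the stretch of the path in which the bonds change. In terms of the bonds, judged by how far the bond changes have come, the transition state is central.

How does the new bond stand against that mark? The calculation finds that C1-C3 is half changed at 55% of the stretch of the path in which the bonds change.

Then the question of sequence among the four changes. The calculation gives that along the path the bonds change in one stage.

Now the height of the climb. The path's own level yields a barrier of 45.6 kcal/mol in electronic energy above the minimum at the reactant end of the path at B3LYP-D3(BJ)/def2-SVP in the gas phase. A single-point energy on the same geometries yields a barrier of 48.2 kcal/mol in electronic energy above the minimum at the reactant end of the path at ωB97M-V/def2-TZVP//B3LYP-D3(BJ)/def2-SVP in the gas phase.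

Beyond the top, the same distance is the one to watch, now on the way to a ring bond. Close to the product end, the calculation gives that at 96% of the stretch of the path in which the bonds change the electronic energy at B3LYP-D3(BJ)/def2-SVP in the gas phase is 21.5 kcal/mol above the minimum at the reactant end of the path, with C1-C3 at 1.77 Å (bond order 0.86).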